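The bonds to make and break, named by label, come off this drawing: `FC(F)(F)[C:4]#[N+:8][O-:2].CN(c1ccccc1)[C:5]#[N:3]>>CN(c1ccccc1)[c:5]1[o:2][n:8][c:4](C(F)(F)F)[n:3]1`. The step drawn here, read from left to right, is a 1,3-dipolar cycloaddition of a nitrile oxide to a cyano group. Two bonds form, C4-N3 and O2-C5, and no bond breaks outright. C4-N3 joins the carbon of the nitrile oxide to the nitrogen of the cyano group, and O2-C5 joins the oxygen of the nitrile oxide to the cyano carbon. The nitrile oxide is a chain of three atoms: C4 is triply bonded to N8, N8 carries the formal positive charge, and O2, singly bonded to N8, carries the formal negative charge. C4 also bears a trifluoromethyl group, whose carbon holds three fluorines. In the other molecule, C5 is triply bonded to N3, and N3 has no further substituent. C5 also bears an amine nitrogen, whose other two neighbours are a methyl carbon and a carbon of a phenyl ring. The product is a five-membered ring running C5, O2, N8, C4, N3 and back to C5, with no formal charges left. In one drawing of that ring, C4-N8 is a double bond where the nitrile oxide has a triple bond, and N3-C5 is a double bond where the cyano group has a triple bond. Every atom of both reactants ends up in the product, with nothing split off. The barriers told here are electronic energies, all at B3LYP-D3(BJ)/def2-SVP; the structures are the gas-phase ones throughout, and a solvent model is laid on them in single-point calculations; each barrier stands above the separated molecules. This step's barrier stands at 8.1 kcal/mol in the gas phase and at 12.1 kcal/mol in a conductor-like polarizable continuum model of acetonitrile; that makes a shift of +4.0 kcal/mol. Looking at all 66 counted steps of this class, this change of medium moves the barrier by +3.7 kcal/mol in the median; +2.7 kcal/mol to +5.1 kcal/mol covers eight of ten steps; this step, itself counted, lies within that span. For a further step that belongs to this class, add 3.7 kcal/mol to the value in the gas phase, and the result estimates that step's barrier in the conductor-like model of acetonitrile, the margin being 1.4 kcal/mol (so far does the span reach from its median); what the margin covers is the shift's spread among the counted steps, not a model's error. Carried out on this step, the rule gives 8.1 kcal/mol plus 3.7 kcal/mol, that is 11.8 kcal/mol; the barrier computed in the conductor-like model of acetonitrile is 12.1 kcal/mol, a distance of 0.3 kcal/mol, inside the margin; the barrier in the gas phase, left as it is, lies 4.0 kcal/mol from the value computed in the conductor-like model of acetonitrile.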